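`C[C:8]#[CH:9].C1CCC([S:6][OH:2])C1`

Only one group differs between these two reactions: the group on S6, cyclopentyl in one member and (methoxycarbonyl)methyl in the other. Cyclopentyl is a ring of five carbon atoms. The other group is an open chain, a methylene carrying an ester group. The alkyne `C#CC` is common to both, and it meets `OSC1CCCC1` in one member and `COC(=O)CSO` in the other.

With labels on the reacting atoms, the cyclopentyl reaction is drawn as `C[C:8]#[CH:9].C1CCC([S:6][OH:2])C1>>C[C:8](=[CH2:9])[S@:6](C1CCCC1)=[O:2]`. C9-H2 forms at the terminal carbon of the alkyne, C8-S6 forms at its inner carbon, and O2-H2 breaks. H2 passes from oxygen to carbon, while O2 stays on sulfur. The group that varies sits directly on S6, an atom that gains a bond in this step.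

What does that change do to the barrier? A word on the energies comes in here: the setting, unless another is named: electronic energy, ωB97M-V/def2-TZVP//B3LYP-D3(BJ)/def2-SVP, the gas phase, with a barrier measured from the separated molecules. Going from the cyclopentyl member to the (methoxycarbonyl)methyl member raises the barrier in electronic energy above the separated molecules at ωB97M-V/def2-TZVP//B3LYP-D3(BJ)/def2-SVP in the gas phase by 1.9 kcal/mol, from 13.7 kcal/mol to 15.6 kcal/mol.

What differs at the transition state? The varied group stands on S6. The bond to look at next is C8-S6, the one that S6 is making. How long is it in each of the two saddle points? C8-S6 at the transition state of the cyclopentyl member, 2.39 Å, is shorter than that bond at the transition state of the (methoxycarbonyl)methyl member, 2.45 Å.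

Next comes the hydrogen in transit. How long is the forming bond C9-H2 in each member? C9-H2 at the transition state of the (methoxycarbonyl)methyl member, 1.39 Å, is shorter than that bond at the transition state of the cyclopentyl member, 1.44 Å. And the breaking bond O2-H2? The optimised structures have O2-H2 measuring 1.17 Å at the transition state of the cyclopentyl member, and O2-H2 measuring 1.20 Å at the transition state of the (methoxycarbonyl)methyl member.

How far has each member come along its path? The bond orders are of Wiberg's kind, in the IAO basis, at B3LYP-D3(BJ)/def2-SVP. The two members are about the same in the mean share of their change in bond order that the three forming and breaking bonds have made and the synchronicity, all at the transition state. The transition state is central in both members.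

Within each member, how do the two bonds at H2 stand to one another? At the transition state of the cyclopentyl member, O2-H2 and C9-H2 are about equally far along, and O2-H2 and C9-H2 are about equally far along at the transition state of the (methoxycarbonyl)methyl member. In the (methoxycarbonyl)methyl member, C8-S6 can be set beside O2-H2 too: at the transition state of the (methoxycarbonyl)methyl member, O2-H2 and C8-S6 are about equally far along.

Where does each step end? The products are `C=C(C)[S@@](=O)C1CCCC1` and `C=C(C)[S@@](=O)CC(=O)OC`. The reaction energy in electronic energy between the separate, relaxed molecules of the two sides at ωB97M-V/def2-TZVP//B3LYP-D3(BJ)/def2-SVP in the gas phase for the (methoxycarbonyl)methyl member, -27.5 kcal/mol, is higher than that for the cyclopentyl member, -30.9 kcal/mol.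

A second look at the two barriers comes from the geometry's own level, where the barrier in electronic energy above the separated molecules at B3LYP-D3(BJ)/def2-SVP in the gas phase for the cyclopentyl member, 7.5 kcal/mol, is lower than that for the (methoxycarbonyl)methyl member, 8.8 kcal/mol.

Does the C8-S6 distance at the transition state go along with the barrier in this pair?

In this pair the lower barrier in electronic energy above the separated molecules at ωB97M-V/def2-TZVP//B3LYP-D3(BJ)/def2-SVP in the gas phase goes with the shorter C8-S6 distance at the transition state.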